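What could the forecaster see, and what not? It saw the two drawn molecules, the product, and the list of bonds that change. It saw no energy, no length, no bond order. To fix the names, partner A is `CO[C:7]1=[CH:6][CH:2]=[CH:4]C1`, which bears C2, C4, C6 and C7, and partner B is `[CH2:3]=[CH:1][N+](=O)[O-]`, which bears C1 and C3. The product is `CO[C@@:7]12[CH:6]=[CH:2][C@@H:4]([CH2:3][C@@H:1]1[N+](=O)[O-])C2`. Read off the drawing, C7 bears the methoxy group and C1 bears the nitro group, while C4 and C3 carry only hydrogen besides their ring or chain neighbours. C7-C1 forms and C4-C3 forms, so the reacting atoms close a ring of six atoms; the arrangement treated is the exo one.

From the structures, the forecaster reasoned that the methoxy group should push electron density into the diene and raise its occupied frontier orbital. It reasoned likewise that the nitro group should pull down the empty frontier orbital of the alkene. The forecaster concluded that the two molecules would be electronically well paired. The forecaster argued that the unsubstituted C4 and the methylene carbon C3 would carry large coefficients, so that their bond should be the shorter contact at the saddle point. The C7-C1 contact was expected to stay long, since both of its carbons carry substituents that the forecaster thought would soften the demand for bonding there. The forecaster inferred that strong electronic stabilisation and an exergonic reaction should place the saddle point early. For the barrier, it reasoned that the enthalpic part would be low and that the free energy cost should come mainly from two molecules becoming one.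

What has to be known to begin with? Where the atoms stand at the saddle point. In the optimised structure the contact between the unsubstituted carbons appears as C4-C3 at 2.03 Å at the transition state. On this distance, the forecast of 2.05 Å for C4-C3 came out 0.02 Å too long, which counts as a hit. And the contact between the two substituted carbons? The same geometry has C7-C1 at 2.73 Å. The forecast of 2.70 Å for C7-C1 came out 0.03 Å too short, which counts as a hit. For scale, the finished bonds are C7-C1 at 1.60 Å at the product end of the path and C4-C3 at 1.56 Å.

A distance alone does not tell how much bonding there is, and a measure is needed: by bond order is meant the Wiberg bond order in the IAO basis, by charge the IAO charge, at B3LYP-D3(BJ)/def2-SVP. On that measure C4-C3 has made 48% of its change in bond order at the transition state, and C7-C1 has made 12% of its change in bond order. Which of the two moves in the vibration that carries the system over the top? The saddle point has a single imaginary frequency of 408i cm-1, and C4-C3 makes up 92% of the stretching of the two forming bonds in the imaginary mode. How much charge passes between the molecules? The computed answer is that partner A has given up 0.32 e of charge at the transition state. What of the two bonds averaged? Here the two forming bonds have made 30% of their change in bond order on average at the transition state. As to where the saddle point lies along the path, the blind forecast that the transition state would be early holds: the transition state is early.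

Only the height remains, and an energy means nothing until its convention is fixed: energies are given in free energy (harmonic, 1 atm) at ωB97M-V/def2-TZVP//B3LYP-D3(BJ)/def2-SVP in the gas phase, unless something else is named, and a barrier is counted from the separated molecules. What does bending the two molecules into shape cost, and what does their contact return? In the decomposition, the 15.2 kcal/mol of electronic energy to distort partner A, the 11.0 kcal/mol of electronic energy to distort partner B and the electronic interaction energy of -26.1 kcal/mol between them add up to the barrier of 0.1 kcal/mol in electronic energy above the separated molecules at B3LYP-D3(BJ)/def2-SVP in the gas phase. Where does the product lie? The calculation finds a reaction energy of -11.6 kcal/mol in free energy (harmonic, 1 atm) between the separate, relaxed molecules of the two sides at ωB97M-V/def2-TZVP//B3LYP-D3(BJ)/def2-SVP in the gas phase. And the climb itself? It comes out as a barrier of 24.6 kcal/mol in free energy (harmonic, 1 atm) above the separated molecules at ωB97M-V/def2-TZVP//B3LYP-D3(BJ)/def2-SVP in the gas phase. Against that number, the blind forecast of 21.0 kcal/mol for the barrier in free energy (harmonic, 1 atm) above the separated molecules at ωB97M-V/def2-TZVP//B3LYP-D3(BJ)/def2-SVP in the gas phase came out 3.6 kcal/mol too low.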